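`FC(F)(F)C(F)(F)[CH:10]=[CH2:3].CC(C)[C:7](=[O:1])[O:4][OH:9]>>FC(F)(F)C(F)(F)[C@@H:10]1[CH2:3][O:9]1.CC(C)[C:7]([OH:1])=[O:4]`

`c1cc([CH:10]=[CH2:3])cs1.CC(C)[C:7](=[O:1])[O:4][OH:9]>>c1cc([C@H:10]2[CH2:3][O:9]2)cs1.CC(C)[C:7]([OH:1])=[O:4]`

Each of the two reactions drawn here, read from left to right, is an epoxidation of an alkene by a peracid (the Prilezhaev reaction).

The pentafluoroethyl member and the 3-thienyl member differ in one thing: the group on C10. In the pentafluoroethyl member that group is a two-carbon chain, with two fluorines on the carbon bonded to C10 and three on the end carbon. In the 3-thienyl member it is a thiophene ring. That ring has five atoms: four carbons and one sulfur. Its bond to C10 starts at a ring carbon with one carbon between it and the sulfur. Either way, the group sits directly on C10, an atom that gains a bond, and next to C3, the methylene end of the alkene. C3-C10 is the double bond of each alkene.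

The peracid is the same in both: an isopropyl group on the carbonyl carbon C7, which is double-bonded to O1 and single-bonded to O4. O4 is bonded to O9, and O9 carries H9.

Three bonds form: C3-O9, C10-O9 and H9-O1. Two break: O9-O4 and O9-H9. C3-C10 drops to a single bond, C7-O1 drops to a single bond, and O4-C7 rises to a double bond.

Each alkene ends up as an epoxide, whose ring has three atoms: two carbons and one oxygen. Here those are C3, C10 and O9, with the varied group still on C10. The peracid ends up as isobutyric acid, with O4 as its carbonyl oxygen and the former H9 on O1.

The two barriers have the same kind of zero: the separated molecules; both levels use one set of geometries, optimised at B3LYP-D3(BJ)/def2-SVP; all barriers here are electronic energies in the gas phase; gaps of 1.0 kcal/mol or less are left uncalled.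

The barriers at M06-2X/def2-TZVP are 34.3 kcal/mol for the pentafluoroethyl member and 28.4 kcal/mol for the 3-thienyl member; the 3-thienyl member's is the lower by 5.9 kcal/mol.

At ωB97M-V/def2-TZVP the calculation gives 29.8 kcal/mol for the pentafluoroethyl member and 25.3 kcal/mol for the 3-thienyl member; the 3-thienyl member's is the lower by 4.5 kcal/mol.

The barriers move by -4.5 kcal/mol for the pentafluoroethyl member and by -3.1 kcal/mol for the 3-thienyl member between M06-2X/def2-TZVP and ωB97M-V/def2-TZVP; with its sign, as the 3-thienyl member's barrier less the pentafluoroethyl member's, the gap reads -5.9 kcal/mol and then -4.5 kcal/mol: a move of 1.4 kcal/mol.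

Across 570 counted pairs of 412 reactions in this class, barriers move by 4.1 kcal/mol in the median, gaps by 0.2 kcal/mol, each taken without its sign; in eight of ten pairs the gap moves by 0.5 kcal/mol at most; the order that is called at M06-2X/def2-TZVP, in 443 pairs, stands at ωB97M-V/def2-TZVP in 422, is turned round in none and is too close to call in 21; this pair is among those counted.

For a further pair of this class, the gap at M06-2X/def2-TZVP carries over to ωB97M-V/def2-TZVP as it is, within 0.5 kcal/mol in eight cases of ten; a barrier by itself moves by 4.1 kcal/mol in the median, at least twice as far as a gap (0.2 kcal/mol); the 0.5 kcal/mol comes from the spread of the gaps' moves and says nothing of the error of either level.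

For this pair the gap's move is 1.4 kcal/mol: beyond the 0.5 kcal/mol that covers eight cases of ten; the 3-thienyl member has the lower barrier at M06-2X/def2-TZVP and at ωB97M-V/def2-TZVP alike: the order holds.

How often such an estimate holds was counted on some computed cases of the class; for further cases it may hold less often.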